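The bonds to make and break sit in `N#CC/[CH:3]=[CH:5]\[O:4][CH2:2][C:7]#[CH:1]>>N#CC[C@H:3]([CH:1]=[C:7]=[CH2:2])[CH:5]=[O:4]`: C3-C1 forms and O4-C2 breaks. The step drawn here, read from left to right, is a propargyl Claisen-type [3,3]-sigmatropic rearrangement to an allene. On the left stands an enol ether: O4 carries the alkene carbon C5 on one side and the propargyl methylene carbon C2 on the other. C3, the other alkene carbon, bears one hydrogen and a cyanomethyl group, and C5 bears one hydrogen. C2 is bonded to C7, and the triple bond C7-C1 ends in a single hydrogen on C1. On the right stands an aldehyde that also carries an allene. C5-O4 rises to a double bond, and C3-C5 drops to a single bond. C3 is a stereocentre with four different partners: hydrogen, the cyanomethyl group, the aldehyde carbon C5 and the allene carbon C1. C7-C1 is a double bond in the product. C2-C7 rises to a double bond, and C2 is the methylene end of the allene. One set of geometries, optimised at B3LYP-D3(BJ)/def2-SVP, serves both levels; the energies are electronic, in the gas phase; a reaction energy is the difference between the reactant and the product, each at its lowest located minimum. At M06-2X/def2-TZVP this step's reaction energy is -20.8 kcal/mol; at ωB97M-V/def2-TZVP it is -23.7 kcal/mol, a shift of -2.9 kcal/mol. Over 197 counted steps of this class, the shift has a median of -3.1 kcal/mol, eight of ten from -3.8 kcal/mol to -2.7 kcal/mol; this step is among those counted and lies inside that span. For a further step in this class, its reaction energy at M06-2X/def2-TZVP less 3.1 kcal/mol stands for the one at ωB97M-V/def2-TZVP, allowing 0.7 kcal/mol, that span's farthest reach from its median; such a margin covers the move from one level to the other and says nothing of the error left at the second. For this step the rule yields -20.8 kcal/mol less 3.1 kcal/mol, that is -23.9 kcal/mol; the value computed at ωB97M-V/def2-TZVP is -23.7 kcal/mol, 0.2 kcal/mol away, inside the margin.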